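In `CC(C)O[C:1](=[O:2])[CH:8]=[C:9]=[O:5].FC(F)(F)[C:7]#[CH:3]>>CC(C)O[c:1]1[o:2][c:7](C(F)(F)F)[cH:3][c:9](=[O:5])[cH:8]1`, which bonds change between the labelled atoms, and what barrier does the calculation give for the step?

The step drawn here, read from left to right, is a [4+2] cycloaddition of an alpha-oxoketene with an alkyne to a 4H-pyran-4-one.

Two bonds have to be made, O2-C7 and C9-C3, and no atom leaves its partner. The alpha-oxoketene `CC(C)O[C:1](=[O:2])[CH:8]=[C:9]=[O:5]` is an isopropyl ester: C1 carries the isopropoxy group and the carbonyl oxygen O2, and it is joined to C8. C8 bears one hydrogen and is doubly bonded to the ketene carbon C9, which is doubly bonded in turn to O5. The alkyne `[CH:3]#[C:7]C(F)(F)F` is terminal: C7 bears the trifluoromethyl group, C3 bears one hydrogen, and a triple bond joins the two. O2-C7 forms between the carbonyl oxygen of the ester group and the alkyne carbon with the trifluoromethyl group. C9-C3 forms between the ketene carbon and the alkyne carbon with the hydrogen. O2-C1 drops to a single bond, C8-C9 drops to a single bond, and C1-C8 rises to a double bond. C7-C3 drops from a triple bond to a double bond. In the product `CC(C)O[c:1]1[cH:8][c:9](=[O:5])[cH:3][c:7](C(F)(F)F)[o:2]1` these atoms make a six-membered ring in the sequence O2, C1, C8, C9, C3, C7, with O5 outside it on C9.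

The geometries are those optimised in the gas phase, and a solvent model enters by single-point energies on them; the zero of every barrier is the separated molecules; barriers are told in electronic energy, at B3LYP-D3(BJ)/def2-SVP. For this step a barrier of 16.7 kcal/mol in the gas phase stands beside one of 19.5 kcal/mol in a conductor-like polarizable continuum model of acetonitrile, a shift of +2.8 kcal/mol with the change of medium. Looking at all 277 counted steps of this class, the median shift of the barrier is +2.6 kcal/mol; eight of ten lie between +1.4 kcal/mol and +3.3 kcal/mol; this step, itself counted, lies within that span. With a further step of the class in view, the barrier in the conductor-like model of acetonitrile is estimated as the one in the gas phase plus 2.6 kcal/mol, in most cases within 1.2 kcal/mol, the farthest that the span runs from its median; that margin is on the change of medium alone. Taking this step as the case, 16.7 kcal/mol plus 2.6 kcal/mol is 19.3 kcal/mol; in the conductor-like model of acetonitrile the calculation finds 19.5 kcal/mol, so that 0.2 kcal/mol lies between the two, inside the margin; had nothing been added, 2.8 kcal/mol would lie between the two.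

How often such an estimate holds was counted on some computed cases of the class; for further cases it may hold less often.

B3LYP-D3(BJ)/def2-SVP puts this step's gas-phase barrier too low: on the same geometries ωB97M-V/def2-TZVP gives 25.0 kcal/mol.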